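The question is how high the barrier of `c1ccc(cc1Cl)CN(C[C@@H]1[C@H]2C[N:5](C)C[C@@H]12)C(=O)c1ncn(c1)C.[CH2:2](C=C)[Br:1]>>C=C[CH2:2][N@+:5]1(C)C[C@@H]2[C@@H](CN(Cc3cccc(Cl)c3)C(=O)c3cn(C)cn3)[C@@H]2C1.[Br-:1]` stands and how long N5-C2 and C2-Br1 are at the transition state. The forecaster could see the structures, the bonds that change, the level and the medium, and it could see no number of the calculation.

As drawn, the step is a substitution of halide by a tertiary amine. N5 is a tertiary ring nitrogen bearing a methyl group, and its five-membered ring is fused to a cyclopropane ring that carries the side chain with the amide. C2 is the allylic carbon that bears Br1. N5-C2 forms and C2-Br1 breaks. The two reactants are neutral; in the products N5 bears a positive charge and bromide stands as an anion.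

The forecaster reasoned that separating these charges would be the main cost of the step. It thought that the neighbouring vinyl group would stabilise the transition state. It judged bromide to be a good leaving group. It assumed that N5 would be a fairly open and basic amine with its substituents tied back in the ring. The forecaster concluded that these features would offset part of the cost of the charges. It reasoned that bromide would have to be pulled away before the new bond could balance the charges. The forecaster expected C2-Br1 to be stretched substantially at the transition state. It expected N5-C2 to be fairly short there and clearly longer than the finished bond.

Now the calculation. Energies and coordinates rest on OrbMol v2, which is a neural network potential. Barriers start from the two partners' complex, as gas-phase free energy (low modes after Grimme, 1 atm and 298 K), except where stated. Wiberg bond orders and charges are those of GFN2-xTB.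

For the step as drawn, the calculation finds a 25.6 kcal/mol barrier. The blind forecast of 15.0 kcal/mol for the barrier ended up 10.6 kcal/mol too low. The barrier is that of a single starting conformer.

Bond by bond, the calculated structure shows a bond order of 0.34 for N5-C2 at the saddle point and a bond order of 0.43 for C2-Br1.

Lengths come next, beginning with the bromide side, where the optimised structures have C2-Br1 of length 1.97 Å at the start of the path and C2-Br1 at 2.59 Å at the saddle. The guess of 2.50 Å for C2-Br1 ended up 0.09 Å too short. The nitrogen side shows N5-C2 at 1.53 Å at the product end and N5-C2 at 2.03 Å at the saddle point. The forecast of 2.05 Å for N5-C2 lay 0.02 Å too long. The potential mimics ωB97M-V in def2-TZVPD.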